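What sits on the reacting atoms in `C[C@@:6]12[N:8]=[N:7][C@@H:10](C(c3cccs3)=[CH:9]1)[N:1]=[N:4]2>>C[c:6]1[n:8][n:7][cH:10]c(-c2cccs2)[cH:9]1.[N:1]#[N:4]`? C6 carries a methyl group and C10 carries a hydrogen. The alkene carbon next to C10 carries a thienyl group, attached through the ring carbon beside the sulfur, and its partner in the double bond, C9, carries a hydrogen.

As drawn, from left to right, this step is a retro-Diels-Alder loss of dinitrogen from the bicyclic adduct of an azine and an alkyne.

What is the molecule on the left? The reactant `C[C@:6]12[CH:9]=C(c3cccs3)[C@H:10]([N:7]=[N:8]1)[N:1]=[N:4]2` is a bicycle with C6 and C10 as its bridgeheads. Three bridges of two atoms each join them: N7 and N8, N1 and N4, and C9 with the thienyl-bearing carbon. Each bridge is drawn as a double bond.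

What stands on the right? There are two molecules. One is `C[c:6]1[cH:9]c(-c2cccs2)[cH:10][n:7][n:8]1`, a pyridazine, which is a six-membered ring with two adjacent nitrogens. N7 and N8 are those nitrogens. The other is dinitrogen, `[N:1]#[N:4]`, made of N1 and N4.

Which bonds are gone? Two bonds break: C6-N4 and N1-C10.

Which bonds are new? The drawing has none: every pair of atoms bonded on the right is already bonded on the left.

Which of those bonds change in character? N4-N1 rises to a triple bond. C6-N8, C6-C9 and C10-N7 gain double-bond character, and N7-N8, a double bond on the left, becomes a ring bond of the pyridazine.

For both reaction energies the reactant side's energy is taken off the product side's: a difference between the separate, relaxed molecules of the two sides; the class is one in which one molecule becomes two; the geometries, the harmonic frequencies and the energies all come from one level, B3LYP-D3(BJ)/def2-SVP in the gas phase.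

For this step the calculation gives a reaction energy of -58.9 kcal/mol in electronic energy and of -61.3 kcal/mol with zero-point energy: its correction is -2.4 kcal/mol.

Zero-point energy is what vibrations hold even at absolute zero, and the correction is its change from the reactant side to the product side; two molecules made from one have fewer vibrations together than the one had.

Over 8,900 computed steps of every class in which one molecule becomes two (up to 27 non-hydrogen atoms), the median of the corrections is -3.7 kcal/mol and four in five fall between -5.0 kcal/mol and -2.4 kcal/mol; for a step whose class is not counted, that gives the rule by the count of molecules: electronic reaction energy less 3.7 kcal/mol, margin 1.3 kcal/mol.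

The 54 steps counted for this class have their median correction at -2.4 kcal/mol, and four in five of the corrections lie between -2.5 kcal/mol and -2.2 kcal/mol; this step lies inside that range.

The class's own rule puts the reaction energy with zero-point energy of a further step of the class at its electronic reaction energy less 2.4 kcal/mol, margin 0.2 kcal/mol (how far that range reaches from its median: at least four in five of the counted steps stay within that margin); a margin here is on the correction alone, not on the reaction energy's own accuracy.

On this step, by the count of molecules alone, -58.9 kcal/mol less 3.7 kcal/mol gives -62.6 kcal/mol, which lies 1.3 kcal/mol from the computed -61.3 kcal/mol: inside the count's margin of 1.3 kcal/mol.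

The class's rule on this step: -58.9 kcal/mol less 2.4 kcal/mol gives -61.3 kcal/mol, which is the computed value to the tenth; on this step the class's rule is the closer of the two.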